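`O=[C:3]1[CH2:6][C@H:5](c2c(F)c(F)c(F)c(F)c2F)[O:8]1>>O=[C:3]=[O:8].Fc1c(F)c(F)c([CH:5]=[CH2:6])c(F)c1F`

`O=[C:3]1[CH2:6][C@H:5](c2ccc(Br)cc2)[O:8]1>>O=[C:3]=[O:8].Brc1ccc([CH:5]=[CH2:6])cc1`

Each of the two reactions drawn here, read from left to right, is a loss of carbon dioxide from a beta-lactone ([2+2] cycloreversion to an alkene).

The four-membered ring is the same in both reactants: three carbons and one oxygen, with a second oxygen doubly bonded to one of the ring carbons and standing outside the ring. C3 is that carbonyl carbon, bonded to the ring oxygen O8 and to the methylene carbon C6. C5 closes the ring, bonded to C6 and O8, and bears one hydrogen and an aryl group. In both reactions, the bonds that break are C6-C3 and C5-O8, two ring bonds that share no atom. No bond forms between atoms that were unbonded in the reactant. The other two ring bonds remain: C6-C5 rises to a double bond, and O8-C3 rises to a double bond. The one group that is changed is the aryl group on C5, an atom of the ring that loses its bond to O8, so the group stands directly on a reacting atom. In the pentafluorophenyl member, fluorine occupies all five free positions of the benzene ring. In the 4-bromophenyl member, a bromine stands para to the bond to C5, and the other four free positions carry hydrogen. The products of each reaction are carbon dioxide, made up of C3, O8 and the carbonyl oxygen, and an alkene with C5 and C6 as its vinyl carbons, the aryl group remaining on C5.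

For either member a barrier is the height above the reactant at its lowest located minimum; both kinds of energy are computed on one set of geometries, optimised at B3LYP-D3(BJ)/def2-SVP, with the harmonic frequencies from there; two barriers that lie 1.0 kcal/mol or less apart count as too close to call; the level and the medium stay the same throughout: B3LYP-D3(BJ)/def2-SVP, in the gas phase; 298.15 K and 1 atm, ideal gas, are the conditions of the free energies.

For the pentafluorophenyl member the barrier in electronic energy is 34.1 kcal/mol, for the 4-bromophenyl member it is 32.0 kcal/mol; the 4-bromophenyl member's is the lower by 2.1 kcal/mol.

In free energy the calculation gives 30.8 kcal/mol for the pentafluorophenyl member and 29.1 kcal/mol for the 4-bromophenyl member; between the two lies a gap of 1.7 kcal/mol, the 4-bromophenyl member being the lower.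

The pentafluorophenyl member's barrier moves by -3.3 kcal/mol from electronic energy to free energy, the 4-bromophenyl member's by -2.9 kcal/mol; the 4-bromophenyl member's barrier less the pentafluorophenyl member's makes a gap of -2.1 kcal/mol before the change and of -1.7 kcal/mol after, a move of 0.4 kcal/mol.

Taking the counted pairs of the class together, 196 pairs of 106 reactions, the sizes of the moves have these medians: 3.1 kcal/mol for a barrier, 0.3 kcal/mol for a gap; for eight of ten gaps the move is 0.7 kcal/mol or less; the order that is called in electronic energy, in 151 pairs, stands in free energy in 142, is turned round in none and is too close to call in 9; the count takes in this pair too.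

Should a further pair of this class come up, the estimate of the gap in free energy is the gap in electronic energy, to within 0.7 kcal/mol in eight cases of ten; a single barrier is another matter: its median move, 3.1 kcal/mol, is at least twice the gap's, 0.3 kcal/mol; these numbers leave aside how near the harmonic treatment comes to the truth.

For this pair the gap's move is 0.4 kcal/mol: within the 0.7 kcal/mol that covers eight cases of ten; the order of the two holds, with the 4-bromophenyl member the lower in electronic energy as in free energy.

How often such an estimate holds was counted on some computed cases of the class; for further cases it may hold less often.

Outside that comparison, on the same geometries, the more reliable ωB97M-V/def2-TZVP gives electronic barriers of 41.4 kcal/mol for the pentafluorophenyl member and 39.2 kcal/mol for the 4-bromophenyl member.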